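Bonds to make and break in `CO[C:8]1=[N:4][C@H:7](OC(F)(F)F)[CH2:5]1>>CO[C:8](/[N:4]=[CH:7]\OC(F)(F)F)=[CH2:5]`: C5-C7 breaks, and no new bond forms between atoms that were unbonded. The other three changes are changes of order. C5-C8 rises to a double bond, N4-C7 rises to a double bond, and C8-N4 drops to a single bond. Tally for my own checking: one double bond in the skeleton on the left, two on the right, one connection lost.

Now the left side, atom by atom. `CO[C:8]1=[N:4][C@H:7](OC(F)(F)F)[CH2:5]1` is a four-membered ring with the atoms C8, N4, C7 and C5 in that order around it. C8 carries the methoxy group and is doubly bonded to N4. C7 carries one hydrogen and the trifluoromethoxy group, and it is the one stereocentre of the molecule. C5 is a methylene carbon bonded to both C7 and C8. Note the position of the bond that breaks: C5-C7 is the ring bond opposite C8-N4, the double bond of the ring.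

Then the right side. `CO[C:8](/[N:4]=[CH:7]\OC(F)(F)F)=[CH2:5]` is an open chain, with C5, C8, N4 and C7 in a row. C5 is now a methylene end, doubly bonded to C8. N4 stands between C8 and C7, and C7 is no longer a stereocentre. The substituents stay put: the methoxy group remains on C8, the trifluoromethoxy group remains on C7, C7 keeps its one hydrogen and C5 keeps its two. No hydrogen shifts and nothing is added or lost, so reactant and product are isomers, and the whole step is the opening of one ring.

How high is the barrier to this opening?

Each number in a solvent rests on single points at the gas-phase geometries, in electronic energy at B3LYP-D3(BJ)/def2-SVP, and is set against the gas phase; the barrier is counted from the minimum at the reactant end of the path; up to 0.5 kcal/mol counts as about the same. For this ring opening the calculation finds a barrier of 42.4 kcal/mol in the gas phase. The conductor-like model raises the barrier by 1.7 kcal/mol in acetonitrile and raises it by 0.9 kcal/mol in toluene. SMD raises the barrier by 2.9 kcal/mol in acetonitrile and raises it by 2.0 kcal/mol in toluene. Between the conductor-like model and SMD the barrier differs most for acetonitrile: by 1.2 kcal/mol, SMD's being the higher. The charges are IAO charges. The labelled atoms are C5, the methylene carbon; C7, the carbon bearing the trifluoromethoxy group; C8, the carbon bearing the methoxy group; and N4, the nitrogen between C7 and C8: at them C5-C7 breaks, C5-C8 rises to a double bond, N4-C7 rises to a double bond and C8-N4 drops to a single bond. Signs aside, the labelled atoms bear 0.15 e more charge at the transition state than at the reactant end of the path. In every 100 steps computed alike whose labelled atoms bear over 0.10 e more charge, signs aside, at the transition state, acetonitrile in the conductor-like model lowers the barrier in 64, raises it in 15 and leaves it about the same in 21: this step belongs to the 15 with the higher barrier; in SMD acetonitrile raises this step's barrier.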